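`O=C(Nc1ccccc1Br)[CH2:1][S:3][c:6]1sn[n:10][c:4]1-[c:8]1[cH:2]cc(F)c[c:9]1[F:7]`

A five-membered thiadiazole ring and a six-membered difluorophenyl ring are joined through the bond C4-C8, and a further bromophenyl ring hangs from C6 through the sulfur S3, a methylene carbon and an amide. `O=C(Nc1ccccc1Br)[CH2:1][S:3][c:6]1sn[n:10][c:4]1-[c:8]1[cH:2]cc(F)c[c:9]1[F:7]` The motion is the passage of two joined aromatic rings through a common plane. The axis of that turn is C4-C8. OrbMol v2 (a neural network potential) produced the energies and geometries. Around C4-C8, C6 bears a sulfur substituent, N10 is bare, C9 bears a fluorine and C2 bears a hydrogen. In the flat form C6 lines up with C2, and N10 with C9. The passage with C6 facing C9 was not computed.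

The forecaster weighed the link between the rings, which conjugation pulled modestly toward flatness, against a crowded contact on each side of the bond. S3 was taken as the main blocker and H2 as its small partner, while F7 met only the bare N10, and this passage was judged the cheaper route through the plane, as sulfur against fluorine was thought far costlier. Even so, S3 was thought to press on H2, though the wide outer angles of the five-membered ring eased that contact, and N10 and F7 were thought to repel each other through their lone pairs as an electrostatic penalty. The side chain on S3 was given little weight, as it could turn out of the way. The forecaster therefore settled on a twisted minimum typical of a biaryl with a substantial ortho group plus a fluorine. Conjugation lost on twisting but regained in the flat form was held to offset part of the strain, which pointed to a low barrier through the plane.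

The calculation begins with the geometry. The angle between the two ring planes moves from about 55° through 5° in the transition state to about 65°. The guess for the twist at the start, 41°, lay about 14° too narrow. S3-C6 turns as well on the way. On the edge where C6 faces C2, the closest contact at the transition state is H1···H2 at 2.29 Å, and on the edge where N10 faces C9, the closest contact at the transition state is N10···F7 at 2.60 Å. The potential imitates ωB97M-V/def2-TZVPD. At the transition state C4-C8 stands at 1.48 Å; it is 1.47 Å at the start and 1.48 Å at the end. The measure is gas-phase electronic energy, from the starting form. The turn requires a 6.2 kcal/mol barrier. The path started from one starting conformer. For the barrier the guess came to 2.2 kcal/mol, 4.0 kcal/mol too low. The end lies 2.2 kcal/mol above the start, and the path carries a barrier of 4.0 kcal/mol for the way back.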